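`C1CNCCC1Oc1[n:3][n:4](-[c:9]2[c:5]([F:8])ccc[c:7]2[F:1])[c:6]2c1ccc[cH:2]2`

On both sides of the step stand the same indazole, its piperidinyloxy group on the carbon bonded to N3 and its difluorophenyl ring on N4: `C1CNCCC1Oc1[n:3][n:4](-[c:9]2[c:5]([F:8])ccc[c:7]2[F:1])[c:6]2c1ccc[cH:2]2`. The moving part is the bond N4-C9, which joins the ring nitrogen N4 of the indazole to the fluorine-bearing phenyl ring; the piperidine ring hangs from the far side of N3. The energies and structures were obtained with a neural network potential, OrbMol v2. Next to the axis, N3 is bare, C6 belongs to a fused ring, C7 bears a fluorine and C5 bears a fluorine. No bond forms or breaks: this is a biaryl-type turn through the plane. Going through the plane brings C6 past C7 and N3 past C5. The atoms named in these contacts carry the discussion of this case. The forecast came first, from the drawing and the motion alone.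

The forecaster began with the moving bond and noted that both positions beside C9 on the phenyl ring carried fluorine. In the flat form, the forecaster reasoned, F1 on C7 was pushed toward the fused benzo side, where H2 sat in a peri-like position, and this tight contact was judged the main steric one, even though fluorine is small and the contact had a slightly attractive electrostatic side. On the other side F8 pointed at N3, which had no hydrogen, and there the steric cost looked small, but the fluorine lone pairs faced the nitrogen lone pair directly, which promised clear electrostatic repulsion. The azole ring was taken to splay its substituents outward and ease both contacts compared with a true biaryl, and flattening was thought to recover some conjugation between the nitrogen lone pair system and the aryl ring, though the electron-poor ring stood to gain only a little. From this the forecaster placed the start strongly twisted but short of perpendicular, with some overlap still worth keeping. The barrier through the plane was judged moderate, above that of an unsubstituted aryl azole and well below that of systems with bulky ortho groups, with bond-angle relief during the passage softening it. The distant piperidinyloxy group on the far side of N3 was given essentially no part.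

With the forecast set down, the calculation can be read against it. The potential was fitted to ωB97M-V in def2-TZVPD. The path ran from the outset over the top to the finish, along the turn about N4-C9. The zero is the starting form, in gas-phase electronic energy. The path crosses a saddle point 12.2 kcal/mol above the start. The path began from one starting conformer. End minus start is 0.2 kcal/mol, too little to call one the lower. The geometry along the path comes next. At the top the twist of one ring against the other comes to 1°; it is about 60° at the outset and about 60° at the finish. At the top the torsion C6-N4-C9-C5 comes to 179°. Where C6 passes C7, H2···F1 closes to 1.95 Å at the top. Where N3 passes C5, N3···F8 closes to 2.47 Å at the top. The atoms around the moving bond also take part in the passage. The angle N3-N4-C9 moves from 120° at the outset to 114° at the top and to 120° at the finish. N4-C9 moves from 1.40 Å at the outset to 1.42 Å at the top and to 1.40 Å at the finish. One ring is symmetric about the axis in the drawing, so a turn in the opposite sense brings equivalent atoms together; it was not computed. Against these results the forecast can now be scored, first on geometry and then on energy. The guess of 60° for the twist at the start met the computed value. For the barrier the guess stood at 7.0 kcal/mol, 5.2 kcal/mol too low.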